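`C[C:7](C)=[S+:6][O-:8].CC(C)(C)C[C:9]#[CH:5]>>CC(C)(C)C[C:9]1=[CH:5][C:7](C)(C)[S:6][O:8]1`

`C[C:7](C)=[S+:6][O-:8].COC(C[C:9]#[CH:5])OC>>COC(C[C:9]1=[CH:5][C:7](C)(C)[S:6][O:8]1)OC`

The two reactions drawn here belong to one class: read from left to right, each is a 1,3-dipolar cycloaddition of a sulfine (a thiocarbonyl oxide) to an alkyne.

A single group separates the two structures: the tert-butyl member carries a tert-butyl group where the dimethoxymethyl member carries a dimethoxymethyl group. In each alkyne that group stands on the methylene carbon bonded to C9, so it sits one carbon away from the reacting atoms and on none of them. In the tert-butyl member the methylene carbon holds a carbon bearing three methyl groups; in the dimethoxymethyl member it holds a carbon bearing two methoxy groups and one hydrogen. The sulfine is common to both reactions: C7 bears two methyl groups and is double-bonded to S6, which carries a positive formal charge and is bonded to O8, which carries a negative one. In each alkyne, C5 bears a hydrogen and is triple-bonded to C9. Two bonds form, C7-C5 and O8-C9, and no bond is drawn as breaking. C7-S6 drops to a single bond, and C5-C9 is drawn double in each product. Each product is an uncharged five-membered ring of O8, C9, C5, C7 and S6, with the methylene carbon and its group outside the ring on C9.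

No structure is optimised anew for either level: the geometries are those of B3LYP-D3(BJ)/def2-SVP; both members' barriers are counted from the separated molecules; the barriers are given in electronic energy, in the gas phase; no lower barrier is named where the two lie within 1.0 kcal/mol.

The tert-butyl member comes to a barrier of 13.7 kcal/mol at B3LYP-D3(BJ)/def2-SVP, the dimethoxymethyl member to one of 10.9 kcal/mol; between the two lies a gap of 2.8 kcal/mol, the dimethoxymethyl member being the lower.

For the tert-butyl member the barrier at ωB97M-V/def2-TZVP is 23.2 kcal/mol, for the dimethoxymethyl member it is 21.4 kcal/mol; the dimethoxymethyl member's is the lower by 1.8 kcal/mol.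

Between B3LYP-D3(BJ)/def2-SVP and ωB97M-V/def2-TZVP the two barriers move by +9.5 kcal/mol (the tert-butyl member) and +10.5 kcal/mol (the dimethoxymethyl member); with its sign, as the dimethoxymethyl member's barrier less the tert-butyl member's, the gap reads -2.8 kcal/mol and then -1.8 kcal/mol: a move of 1.0 kcal/mol.

Among 562 counted pairs that 457 reactions of the class form, a gap moves by 0.5 kcal/mol in the median where a barrier moves by 10.3 kcal/mol (sizes alone), and by 1.1 kcal/mol or less in eight pairs of ten; counted over the 276 pairs whose gap is called at B3LYP-D3(BJ)/def2-SVP: the same order at ωB97M-V/def2-TZVP in 214, the other order in none, too close to call in 62; the count takes in this pair too.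

With a further pair of the class in view, the gap at B3LYP-D3(BJ)/def2-SVP carries over to ωB97M-V/def2-TZVP as it is, within 1.1 kcal/mol in eight cases of ten; a single barrier is another matter: its median move, 10.3 kcal/mol, is at least twice the gap's, 0.5 kcal/mol; these numbers are on the change of level alone, not on how true either level is.

Here the gap moves by 1.0 kcal/mol, which is within the allowance of 1.1 kcal/mol; and the order stands: the lower barrier is the dimethoxymethyl member's at B3LYP-D3(BJ)/def2-SVP and at ωB97M-V/def2-TZVP.

How often such an estimate holds was counted on some computed cases of the class; for further cases it may hold less often.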